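Read from the structures, the case is `COC(=O)[C:10]1=[C:6](c2ccc([N+](=O)[O-])cc2)[O:1][C:5](=[O:2])[C:8]1=[O:9]>>COC(=O)[C:10]([C:6](c1ccc([N+](=O)[O-])cc1)=[O:1])=[C:8]=[O:9].[C-:5]#[O+:2]`. The reactant is a five-membered ring of C10, C6, O1, C5 and C8. C5 bears O2 as a carbonyl oxygen, and its neighbour C8 bears O9 in the same way. The other two ring carbons are joined by a double bond: C6 carries the nitrophenyl group and C10 carries the methyl ester group. Both bonds that break, O1-C5 and C5-C8, end at C5, so that carbon leaves the ring with O2 as a separate molecule. In the remaining chain, O1-C6 rises to a double bond, C10-C6 drops to a single bond and C8-C10 rises to a double bond, while in the departing molecule C5-O2 rises to a triple bond. As drawn, from left to right, this step is a loss of carbon monoxide from a furan-2,3-dione to an alpha-oxoketene.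

How high does the saddle point of this step lie above the reactant, and how far does that number differ from one level to another? The saddle point and the minima on both sides were optimised at B3LYP-D3(BJ)/def2-SVP in the gas phase, and every other level here is a single point on those geometries. What follows is electronic energy at B3LYP-D3(BJ)/def2-SVP in the gas phase wherever nothing else is named, with each barrier counted from the reactant at its lowest located minimum.

Three of the single points share one basis set, and the other two share another. Among the three, going from B3LYP-D3(BJ)/def2-SVP to B3LYP/6-31G(d)//B3LYP-D3(BJ)/def2-SVP, in electronic energy in the gas phase, moves the barrier, counted from the reactant at its lowest located minimum, by 0.8 kcal/mol, which counts as about the same. Next, going from B3LYP-D3(BJ)/def2-SVP to B3LYP-D3(BJ)/6-31G(d)//B3LYP-D3(BJ)/def2-SVP, in electronic energy in the gas phase, lowers the barrier, counted from the reactant at its lowest located minimum, by 1.7 kcal/mol. The third of this set completes the group: going from B3LYP-D3(BJ)/def2-SVP to M06-2X/6-31G(d)//B3LYP-D3(BJ)/def2-SVP, in electronic energy in the gas phase, moves the barrier, counted from the reactant at its lowest located minimum, by 0.4 kcal/mol, which counts as about the same. With the other basis set, going from B3LYP-D3(BJ)/def2-SVP to M06-2X/def2-TZVP//B3LYP-D3(BJ)/def2-SVP, in electronic energy in the gas phase, lowers the barrier, counted from the reactant at its lowest located minimum, by 2.0 kcal/mol. The remaining single point brings one further case: going from B3LYP-D3(BJ)/def2-SVP to ωB97M-V/def2-TZVP//B3LYP-D3(BJ)/def2-SVP, in electronic energy in the gas phase, lowers the barrier, counted from the reactant at its lowest located minimum, by 2.9 kcal/mol.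

What are the barriers themselves, taken in the same sequence? In the calculation, on the geometries optimised at B3LYP-D3(BJ)/def2-SVP, the saddle point's and those of the minima on both sides, the barrier in electronic energy above the reactant at its lowest located minimum in the gas phase comes to 29.4 kcal/mol at B3LYP-D3(BJ)/def2-SVP, 28.6 kcal/mol at B3LYP/6-31G(d), 27.7 kcal/mol at B3LYP-D3(BJ)/6-31G(d), 29.8 kcal/mol at M06-2X/6-31G(d), 27.5 kcal/mol at M06-2X/def2-TZVP and 26.6 kcal/mol at ωB97M-V/def2-TZVP.

What separates the two sides of the drawn equation at each of these levels? For the geometry's own level, the computed figure is a reaction energy in electronic energy between the separate, relaxed molecules of the two sides at B3LYP-D3(BJ)/def2-SVP in the gas phase that comes to 20.1 kcal/mol. The first two single points carry a reaction energy in electronic energy between the separate, relaxed molecules of the two sides at B3LYP/6-31G(d)//B3LYP-D3(BJ)/def2-SVP in the gas phase that comes to 16.9 kcal/mol and a reaction energy in electronic energy between the separate, relaxed molecules of the two sides at B3LYP-D3(BJ)/6-31G(d)//B3LYP-D3(BJ)/def2-SVP in the gas phase that comes to 19.8 kcal/mol. The third carries a reaction energy in electronic energy between the separate, relaxed molecules of the two sides at M06-2X/6-31G(d)//B3LYP-D3(BJ)/def2-SVP in the gas phase that comes to 16.6 kcal/mol. The last two carry a reaction energy in electronic energy between the separate, relaxed molecules of the two sides at M06-2X/def2-TZVP//B3LYP-D3(BJ)/def2-SVP in the gas phase that comes to 10.7 kcal/mol and a reaction energy in electronic energy between the separate, relaxed molecules of the two sides at ωB97M-V/def2-TZVP//B3LYP-D3(BJ)/def2-SVP in the gas phase that comes to 10.4 kcal/mol.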